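The forecaster could see the two reacting molecules, the product, the bonds that change, the level and the medium; it could see no number of the calculation. As drawn, from left to right, this step is a [2+2] cycloaddition of two ketenes to a 4-alkylidene beta-lactone (the diketene type). Partner A is `CCC(C)=[C:6]=[O:4]`, which bears O4 and C6, and partner B is `C[C:8](F)=[C:5]=O`, which bears C5 and C8.

Start with what the drawing settles. In the product, C8 carries a methyl group and the fluorine and is bonded to C5 and C6. O4 bridges C5 and C6, so a four-membered ring closes. C6 stays double-bonded to the carbon that bears the ethyl and methyl groups, and C5 keeps its own oxygen as a carbonyl group. The new bonds are C8-C6 and C5-O4, while C8-C5 and C6-O4 each drop to a single bond. The drawing leaves three things open: how long the new bonds are at the transition state, how high the barrier is, and where the saddle point lies along the path.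

The forecaster reasoned that the two alkyl groups of partner A would make O4 the most nucleophilic site of the pair. It reasoned that the fluorine on C8 would make C5 the most electrophilic site, and that it would dull the nucleophilicity of C8. From this the forecaster expected C5-O4 to be the leading bond at the transition state, and expected C8-C6 to be still long there. The forecaster judged that one bond formed and the other unformed would give a central transition state. It thought that substituted ketenes would react sluggishly, and it reasoned that the polarized pairing of the partners would temper the barrier. The forecaster guessed a figure for the barrier and for each of the two lengths.

Is there a single saddle point to speak of at all? The path runs in one stage, over a transition state with a single imaginary frequency of 422i cm-1.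

How long are the two new bonds there? For the carbon-carbon bond, the calculation has C8-C6 at 1.51 Å at the product end of the path and C8-C6 at 2.02 Å at the transition state. The forecast of 2.35 Å for C8-C6 came out 0.33 Å too long. Next comes the carbon-oxygen bond, with C5-O4 at 1.38 Å at the product end of the path and C5-O4 at 2.29 Å at the transition state. The forecast of 1.90 Å for C5-O4 came out 0.39 Å too short.

How high is the climb? An energy needs a convention before it means anything: the level is ωB97X-D/def2-TZVP//B3LYP-D3(BJ)/def2-SVP in the gas phase and the energies are given in electronic energy, unless something else is named; a barrier is counted from the complex of the two partners. What does it cost to distort the two partners? The electronic distortion energy of partner A at B3LYP-D3(BJ)/def2-SVP in the gas phase, 15.7 kcal/mol, is larger than that of partner B, 11.5 kcal/mol. The other side of the balance comes in the same breath: the 15.7 kcal/mol of electronic energy to distort partner A, the 11.5 kcal/mol of electronic energy to distort partner B and the electronic interaction energy of -13.7 kcal/mol between them add up to the barrier of 13.5 kcal/mol in electronic energy above the separated molecules at B3LYP-D3(BJ)/def2-SVP in the gas phase.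

Does a continuum solvent move the height? Going from the gas phase to the SMD (solvation model based on density) continuum model of acetonitrile at B3LYP-D3(BJ)/def2-SVP, in electronic energy, moves the barrier, counted from the separated molecules, by 0.1 kcal/mol, which counts as about the same. Going from the gas phase to the SMD (solvation model based on density) continuum model of toluene at B3LYP-D3(BJ)/def2-SVP, in electronic energy, moves the barrier, counted from the separated molecules, by 0.5 kcal/mol, which counts as about the same.

How much does the height depend on the functional? One alternative yields a 22.3 kcal/mol barrier in electronic energy above the complex of the two partners at M06-2X/def2-TZVP//B3LYP-D3(BJ)/def2-SVP in the gas phase. Another yields a 20.7 kcal/mol barrier in electronic energy above the complex of the two partners at ωB97M-V/def2-TZVP//B3LYP-D3(BJ)/def2-SVP in the gas phase. The reference figure is a 22.9 kcal/mol barrier in electronic energy above the complex of the two partners at ωB97X-D/def2-TZVP//B3LYP-D3(BJ)/def2-SVP in the gas phase. The blind forecast of 27.0 kcal/mol for the barrier in electronic energy above the complex of the two partners at ωB97X-D/def2-TZVP//B3LYP-D3(BJ)/def2-SVP in the gas phase came out 4.1 kcal/mol too high.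

And the two ends of the path? The step as a whole comes with a reaction energy in electronic energy between the minima at the two ends of the path at ωB97X-D/def2-TZVP//B3LYP-D3(BJ)/def2-SVP in the gas phase that comes to -40.2 kcal/mol.

Which pairing of frontier orbitals has the narrower gap? The gap from the HOMO of partner B to the LUMO of partner A at B3LYP-D3(BJ)/def2-SVP, 5.4 eV, is larger than the gap from the HOMO of partner A to the LUMO of partner B at B3LYP-D3(BJ)/def2-SVP, 4.0 eV. Which way has charge moved between the partners? That question needs its measure fixed: the charges are IAO charges and the bond orders are of Wiberg's kind, in the IAO basis, at B3LYP-D3(BJ)/def2-SVP. Partner A has taken up 0.26 e of charge at the transition state, and partner B has given up 0.26 e of charge at the transition state.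

How far have the bonds come at the saddle point? The two new bonds stand at a C8-C6 bond order of 0.37 at the transition state and a C5-O4 bond order of 0.15. The two bonds drawn double in the partners have a C8-C5 bond order of 1.29 and a C6-O4 bond order of 1.57. Put as progress, C8-C6 has made 38% of its change in bond order, and C5-O4 has made 15% of its change in bond order. Along the path C5-O4 lags behind C8-C6. On average the two forming bonds stand at 26% of their change in bond order at the transition state. Concerning the position of the saddle point, the blind forecast that the transition state would be central does not hold: the saddle point is early.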